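In `[CH:8]#[N+:1][NH-:4].CCO[C:6](C)=[CH2:3]>>CCO[C@@:6]1(C)[NH:4][N:1]=[CH:8][CH2:3]1` two bonds form, C8-C3 and N4-C6, and they tie a three-atom carbon-nitrogen-nitrogen chain with formal charges on both nitrogens to the double bond of an enol ether, giving a five-membered ring. Partner A is `[CH:8]#[N+:1][NH-:4]`, which bears N1, N4 and C8, and partner B is `[CH2:3]=[C:6](C)OCC`, which bears C3 and C6. In the calculation, the reactant end of the path is one complex in which the two partners lie side by side.

The IAO charges on the labelled atoms, at B3LYP-D3(BJ)/def2-SVP, in e, each at the reactant end of the path, at the transition state and at the product end: C8 -0.24, -0.17, -0.06; N1 0.17, 0.05, -0.17; N4 -0.41, -0.43, -0.28; C3 -0.41, -0.39, -0.29; C6 0.22, 0.26, 0.31. N1 is the middle atom of the three-atom chain, drawn with the formal positive charge, between the terminal carbon and the nitrogen that carries a hydrogen; on the way to the transition state N1 has become more negative by 0.12 e: the largest such shift among the labelled atoms. The double bond of partner B carries an ethoxy group and a methyl group on one carbon and two hydrogens on the other, and partner B as a whole bears a net charge of +0.14 e at the transition state: it has given up that much negative charge to the other partner.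

Again reactant end, transition state, product end of the path: the Wiberg orders (IAO basis, at B3LYP-D3(BJ)/def2-SVP) of the bonds that change: C8-C3 0.00, 0.31, 1.02; N4-C6 0.00, 0.12, 0.96; C8-N1 2.21, 2.01, 1.83; C3-C6 1.82, 1.55, 0.96; N1-N4 1.58, 1.49, 1.11. C8 is the terminal carbon of the chain and C3 the methylene end of the enol ether, while N4 meets C6, the carbon that holds the ethoxy and methyl groups; among the bonds that form or break the one furthest along at the transition state is C8-C3, which forms, at 31% of its change in bond order; the one least far along is N4-C6, which forms, at 12%. C8-C3 makes up 82% of the stretching of the two forming bonds in the transition state's imaginary mode (362i cm-1): the largest share. Added up over the changing bonds that end at one atom, the Wiberg orders at the reactant end of the path, at the transition state and at the product end come to: N1 (C8-N1 and N1-N4): 3.79, 3.50, 2.94, at the transition state neither lowest nor highest by as much as 0.10. For the five-atom ring of reacting atoms at the transition state the computed result is a barrier of 10.1 kcal/mol in electronic energy above the separated molecules at ωB97M-V/def2-TZVP//B3LYP-D3(BJ)/def2-SVP in the gas phase.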